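The bromo member: `CN1[CH2:8][C:4](Br)=[C:7](C)[CH2:1]1>>Cn1[cH:8][c:4](Br)[c:7](C)[cH:1]1.[H][H]`. The isopropyl member: `CC(C)[C:4]1=[C:7](C)[CH2:1]N(C)[CH2:8]1>>CC(C)[c:4]1[c:7](C)[cH:1]n(C)[cH:8]1.[H][H]`. Read from left to right, both reactions drawn here are of one class: each is a loss of dihydrogen from a five-membered ring (a 1,4-elimination across the ring).

One thing differs between the two starting materials: the group on C4, a bromine atom in the bromo member and an isopropyl group in the isopropyl member. Each starting material is a five-membered ring, a dihydropyrrole, made up of the nitrogen, C1, C8, C4 and C7. The nitrogen bears a methyl group and is flanked by two ring methylene carbons, C1 and C8. C4 and C7 are joined by the ring's one double bond, and C7 carries a methyl group. In both members, C1-H1 breaks, H8-C8 breaks and H8-H1 forms, so each carbon next to the nitrogen gives up one hydrogen and the pair leaves as a hydrogen molecule. C8-C4 rises to a double bond, C7-C1 rises to a double bond, and C4-C7 drops to a single bond. The changed group sits on C4, directly next to C8, which gives up H8, and two bonds from C1. The group's own bond to C4 stays intact. The products are a hydrogen molecule and a pyrrole that keeps both methyl groups, with bromine on C4 in the bromo member and isopropyl on C4 in the isopropyl member.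

Every barrier below is an electronic energy in the gas phase; both levels are asked on one set of geometries, optimised at B3LYP-D3(BJ)/def2-SVP; both members' barriers are counted from the reactant at its lowest located minimum; gaps of 1.0 kcal/mol or less are left uncalled. At M06-2X/def2-TZVP the barrier is 51.1 kcal/mol for the bromo member and 49.8 kcal/mol for the isopropyl member; the isopropyl member's is the lower by 1.3 kcal/mol. The bromo member's barrier stands at 50.1 kcal/mol and the isopropyl member's at 48.9 kcal/mol at ωB97M-V/def2-TZVP: the two lie 1.2 kcal/mol apart, and the isopropyl member has the lower barrier. Between M06-2X/def2-TZVP and ωB97M-V/def2-TZVP the two barriers move by -1.0 kcal/mol (the bromo member) and -0.9 kcal/mol (the isopropyl member); taken as the isopropyl member's barrier less the bromo member's, the gap is -1.3 kcal/mol at M06-2X/def2-TZVP and -1.2 kcal/mol at ωB97M-V/def2-TZVP, a move of 0.1 kcal/mol. Across 213 counted pairs of 178 reactions in this class, the median size of a barrier's move is 1.1 kcal/mol, that of a gap's move 0.1 kcal/mol; 0.2 kcal/mol or less holds for eight of ten gaps; counted over the 75 pairs whose gap is called at M06-2X/def2-TZVP: the same order at ωB97M-V/def2-TZVP in 65, the other order in none, too close to call in 10; this pair is among those counted. If a further pair of this class is in question, the gap at M06-2X/def2-TZVP stands for the gap at ωB97M-V/def2-TZVP, give or take 0.2 kcal/mol in eight cases of ten; a single barrier is another matter: its median move, 1.1 kcal/mol, is at least twice the gap's, 0.1 kcal/mol; these numbers are on the change of level alone, not on how true either level is. For this pair the gap's move is 0.1 kcal/mol: within the 0.2 kcal/mol of eight in ten; the pair's order holds: the isopropyl member has the lower barrier at M06-2X/def2-TZVP and at ωB97M-V/def2-TZVP.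

How often such an estimate holds was counted on some computed cases of the class; for further cases it may hold less often.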